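Begin with the groups that sit on the reacting atoms in `Fc1ccccc1[N+:1]([CH-:8][CH:7]=[CH2:5])=[CH2:9]>>Fc1ccccc1[N:1]1[CH:8]=[CH:7][CH2:5][CH2:9]1`. The step drawn here, read from left to right, is a 1,5-electrocyclisation of a C-vinyl azomethine ylide. What do you find on N1? Three carbons: one of an ortho-fluorophenyl group, then C8 and C9. N1 bears the formal positive charge and has a double bond to C9, and C9 carries two hydrogens and nothing else, which makes it a methylene end. Now look at the other neighbour of the nitrogen. C8 has a single bond to N1, one hydrogen and the formal negative charge, and it carries the vinyl group. That vinyl group is made of C7, with one hydrogen, and C5, a second methylene end, joined by a double bond. Where is the fluorine? It stands on the aryl ring, on the carbon next to the one bonded to N1, and no atom of that ring is among the atoms whose bonds change. You can now read along the chain from C9 through N1, C8 and C7 to C5. Which bond has to form? C9-C5, the bond between the two methylene ends, and it closes a ring. What becomes of the others? N1-C9 drops to a single bond. C7-C5 drops to a single bond. C8-C7 rises to a double bond. No bond is lost outright in this step. The product has a new five-membered ring with the aryl group on N1, its formal charges are gone, and C5 and C9 are now neighbouring methylene groups of that ring.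
Both barriers are electronic energies in the gas phase, counted from the reactant at its lowest located minimum, on geometries from B3LYP-D3(BJ)/def2-SVP. The barrier of this step: 9.3 kcal/mol at B3LYP/def2-SVP; 8.7 kcal/mol at B3LYP-D3(BJ)/def2-SVP; the move, -0.6 kcal/mol. The class's own record, 49 steps computed alike: a median move of -0.5 kcal/mol, eight of ten from -1.0 kcal/mol to +0.1 kcal/mol: this step lies inside that span. The class's median move, -0.5 kcal/mol, is small: what counts on a next step of this class computed alike is the allowance: the barrier at B3LYP/def2-SVP with the median added came within 0.6 kcal/mol of the barrier at B3LYP-D3(BJ)/def2-SVP in eight of ten or more of these steps. For this step the sum is 8.8 kcal/mol and the barrier at B3LYP-D3(BJ)/def2-SVP 8.7 kcal/mol: 0.1 kcal/mol apart, within the allowance; without the median added the miss is 0.6 kcal/mol; this step is one of the 49 steps counted.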